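The forecaster thought of the triple bond before anything else. Here it is, as drawn, with the whole step: `CC(C)/[CH:2]=[S+:5]/[O-:7].O=[N+]([O-])c1cccc([C:3]#[CH:6])c1>>CC(C)[C@H:2]1[S:5][O:7][C:3](c2cccc([N+](=O)[O-])c2)=[CH:6]1`.

As drawn, from left to right, this step is a 1,3-dipolar cycloaddition of a sulfine (a thiocarbonyl oxide) to an alkyne.

Partner A is `CC(C)/[CH:2]=[S+:5]/[O-:7]`, which bears C2, S5 and O7, and partner B is `[CH:6]#[C:3]c1cccc([N+](=O)[O-])c1`, which bears C3 and C6.

I read the drawing slowly. C2 carries one hydrogen and the isopropyl group. S5 links C2 to O7. In the alkyne, C6 is the terminal carbon with its hydrogen. C3 bears the aryl ring, and that ring has a nitro group in the meta position. Two bonds must form: C2-C6 and O7-C3. C2-S5 drops to a single bond. The product ring has five atoms: C2, S5, O7, C3 and C6. The drawing keeps a double bond between C3 and C6 inside that ring.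

Back to the triple bond. The forecaster reasoned that it must bend and distort on the way to the ring. It thought that this cost would weigh on the barrier. It also judged the sulfine a reactive partner, and that should keep the barrier from the extreme. The forecaster reasoned that C2-C6 would run further ahead, joining the electrophilic sulfine carbon to the terminal alkyne carbon. It expected O7-C3 to trail as the weaker-overlap contact to an arylated carbon. The forecaster guessed a tight distance for C2-C6 and a wider one for O7-C3. The forecaster judged the transition state central because of the bond formation on one side.

Now I turn to the calculation. I want the geometry before any energy, and I start with the saddle point itself. It carries a single imaginary frequency of 390i cm-1. The path runs in one stage.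

I take the carbon-carbon contact now. The optimised structure has C2-C6 measuring 2.07 Å at the transition state. The forecast of 2.20 Å for C2-C6 was 0.13 Å too long, which counts as a hit.

The oxygen end comes next, with O7-C3 measuring 2.48 Å. The forecast of 2.50 Å for O7-C3 was 0.02 Å too long, which counts as a hit.

For scale, I look at the finished ring, which has C2-C6 measuring 1.51 Å at the product end of the path, along with O7-C3 measuring 1.36 Å.

Distances are settled, so I go to the electrons. The bond orders are of Wiberg's kind, in the IAO basis and the charges are IAO charges, at B3LYP-D3(BJ)/def2-SVP. The frontier orbitals come before the bonds. Partner A offers the HOMO of partner A at -6.7 eV at B3LYP-D3(BJ)/def2-SVP and the LUMO of partner A at -1.9 eV at B3LYP-D3(BJ)/def2-SVP. Partner B offers the HOMO of partner B at -7.2 eV at B3LYP-D3(BJ)/def2-SVP and the LUMO of partner B at -2.7 eV at B3LYP-D3(BJ)/def2-SVP. I compare the two crossings. The gap from the HOMO of partner B to the LUMO of partner A at B3LYP-D3(BJ)/def2-SVP, 5.3 eV, is larger than the gap from the HOMO of partner A to the LUMO of partner B at B3LYP-D3(BJ)/def2-SVP, 4.0 eV.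

What about charge passing between the partners? The saddle point has a net charge of -0.01 e on partner A at the transition state, against a net charge of 0.01 e on partner B at the transition state.

How far has each new bond come? The two new contacts show a bond order of 0.42 for C2-C6 at the transition state and a bond order of 0.18 for O7-C3. The old framework shows a bond order of 1.29 for C2-S5, a bond order of 2.44 for C6-C3 and a bond order of 1.20 for S5-O7. I put these on a scale from start to finish. C2-C6 has made 41% of its change in bond order. O7-C3 has made 17% of its change in bond order. On average the two forming bonds stand at 29% of their change in bond order. The blind forecast that the transition state would be central does not hold: this is an early transition state.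

The motion across the saddle point is my next check. Of the stretching of the two forming bonds in the imaginary mode, C2-C6 makes up 82%. The structure as a whole has a synchronicity of 0.58 at the transition state.

That leaves the energy, and I have kept it for the end. Barriers are counted from the complex of the two partners; unless something else is named they are given in electronic energy, in the gas phase, at ωB97M-V/def2-TZVP//B3LYP-D3(BJ)/def2-SVP. Across the step, the calculation finds a reaction energy in electronic energy between the minima at the two ends of the path at ωB97M-V/def2-TZVP//B3LYP-D3(BJ)/def2-SVP in the gas phase that comes to -48.2 kcal/mol.

One number remains, the climb to the saddle point. For that climb the calculation gives a barrier in electronic energy above the complex of the two partners at ωB97M-V/def2-TZVP//B3LYP-D3(BJ)/def2-SVP in the gas phase that comes to 27.0 kcal/mol. The blind forecast of 21.0 kcal/mol for the barrier in electronic energy above the complex of the two partners at ωB97M-V/def2-TZVP//B3LYP-D3(BJ)/def2-SVP in the gas phase was 6.0 kcal/mol too low.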